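`C[C:1]#[N+:4][S-:5].CC[C:3]#[C:9]C(=O)OC`

Two bonds have to form: C1-C9, which joins the carbon with the methyl group to the alkyne carbon with the ester group, and S5-C3, which joins the terminal sulfur to the alkyne carbon with the ethyl group. None has to break outright; C1-N4 and C9-C3 are triple as drawn in the starting molecules, and both end up as bonds of a ring.

Now, who brings what. One molecule is acetonitrile sulfide, `C[C:1]#[N+:4][S-:5]`: a chain C1, N4, S5, with a methyl group on C1, the formal plus charge on N4 and the formal minus charge on S5. The other is `CC[C:3]#[C:9]C(=O)OC`, an alkyne whose two triple-bonded carbons are C3 and C9. C3 carries an ethyl group. C9 carries the methyl ester group, attached through its carbonyl carbon. Neither alkyne carbon has a hydrogen on it.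

Written out in full, the reaction is `C[C:1]#[N+:4][S-:5].CC[C:3]#[C:9]C(=O)OC>>CC[c:3]1[s:5][n:4][c:1](C)[c:9]1C(=O)OC`. No atom leaves, so every atom of both molecules is in the product.

The product is `CC[c:3]1[s:5][n:4][c:1](C)[c:9]1C(=O)OC`, an isothiazole. Its ring has five members: one sulfur, one nitrogen and three carbons. The sulfur keeps its bond to the nitrogen. Going round from the sulfur, the ring reads S5, N4, C1, C9, C3, and back to S5. The methyl group stays on C1, next to N4. The ester group stays on C9, which now stands between the carbon with the methyl group and the carbon with the ethyl group. The ethyl group stays on C3, next to S5. The formal charges on N4 and S5 are gone in the drawn product.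

This reaction's class has a card, which rests on 39 reactions of our own computing; each is, as drawn, a 1,3-dipolar cycloaddition of a nitrile sulfide to an alkyne, and has a path that joins its two ends; all of them pair a nitrile sulfide with an internal alkyne, and vary in the group on the nitrile sulfide's carbon and in the group on the beta carbon of the alkynoate. At ωB97M-V/def2-TZVP//B3LYP-D3(BJ)/def2-SVP in the gas phase, all energies are electronic; a barrier counts from the separated molecules. The card's median barrier is 5.6 kcal/mol, and eight of ten of its barriers lie between 2.6 kcal/mol and 9.3 kcal/mol. With each member left out in turn, the median of the others misses its barrier by 2.5 kcal/mol on the mean and comes within two kcal/mol for 44% of them. This reaction's own estimate, made without it, is 5.5 kcal/mol. Calculated, the barrier is 6.9 kcal/mol. Against the card's middle eight tenths this barrier lies inside the span. The estimate is 1.4 kcal/mol too low; this miss is smaller than the card's mean error, 2.5 kcal/mol. At the saddle point, for C1-C9 eight of ten of the card's reactions have 2.30 Å to 2.51 Å, the card estimates 2.42 Å, and the calculation gives 2.40 Å; for S5-C3 eight of ten of the card's reactions have 2.61 Å to 2.88 Å, the card estimates 2.71 Å, and the calculation gives 2.62 Å. Judged by how far the bond changes have come, the transition state is early.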